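B: How far has the new carbon-oxygen bond come when this step passes its transition state?

A: Start from the drawing: `CCC[C:6]#[N+:1][N-:7][C:5](C(C)(C)C)=[O:9]>>CCC[c:6]1[n:1][n:7][c:5](C(C)(C)C)[o:9]1`.

A: The step drawn here, read from left to right, is a ring closure of an N-acyl nitrile imine to a 1,3,4-oxadiazole.

B: Which bonds have to change?

A: One bond forms, C6-O9, and none breaks as drawn. O9 has to reach C6, and the two atoms are joined through N1, N7 and C5. The product is a five-membered ring.

B: Which groups sit on the reacting atoms?

A: C6 carries a propyl group and C5 a tert-butyl group.

B: And the bonds along the chain?

A: In the drawing, C5-O9 drops to a single bond and N7-C5 rises to a double bond. C6-N1 is drawn triple on the left and drops to a double bond.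

B: So how long is the new bond at the saddle point, and how far have the others moved?

A: For the bond changes, by bond order is meant the Wiberg bond order in the IAO basis, by charge the IAO charge, at B3LYP-D3(BJ)/def2-SVP. The optimised structure has C6-O9 measuring 2.31 Å at the transition state, and the product has C6-O9 measuring 1.37 Å at the product end of the path. Its bond order gives C6-O9 with a bond order of 0.21 at the transition state, and C6-O9 has covered 16% of the way to its product bond order. The chain shows C5-O9 with a bond order of 1.62, N7-C5 with a bond order of 1.24 and C6-N1 with a bond order of 2.26.

B: Where does that structure lie between reactant and product?

A: This is an early transition state, and along the path the bonds change in one stage.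

B: What happens to the charges on the two ends of the new bond?

A: The carbon end shows a charge of 0.10 e on C6 at the reactant end of the path and a charge of 0.18 e on C6 at the transition state. The oxygen end shows a charge of -0.49 e on O9 at the reactant end of the path and a charge of -0.47 e on O9 at the transition state.

B: How high is the climb, and where does the step end?

A: Unless something else is named, barriers are counted from the reactant at its lowest located minimum and given in electronic energy, in the gas phase, at ωB97M-V/def2-TZVP//B3LYP-D3(BJ)/def2-SVP. Reaching the saddle point costs a barrier that comes to 5.6 kcal/mol above the reactant at its lowest located minimum, in electronic energy at ωB97M-V/def2-TZVP//B3LYP-D3(BJ)/def2-SVP in the gas phase. The step ends with a reaction energy of -40.2 kcal/mol between the reactant and the product, each at its lowest located minimum, in electronic energy at ωB97M-V/def2-TZVP//B3LYP-D3(BJ)/def2-SVP in the gas phase.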